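`CO[C:4](/[CH:7]=[CH:9]\[CH:5]=[CH2:3])=[CH2:6]`

I start with the bonds. One new bond has to be made: C3-C6 forms, joining the two methylene ends of the chain. Nothing is cut outright. The rest is a reshuffle of the double bonds.

Let me walk the chain in `CO[C:4](/[CH:7]=[CH:9]\[CH:5]=[CH2:3])=[CH2:6]`. C3 is a terminal methylene carbon, double-bonded to C5. C5 is joined to C9, C9 is double-bonded to C7, and C7 is joined to C4. C4 carries the methoxy group and is double-bonded to the other terminal methylene, C6. So I have three double bonds in a row, six carbons, and the ends are C3 and C6.

Now I close it. C3-C5 drops to a single bond. C5-C9 rises to a double bond. C9-C7 drops to a single bond. C7-C4 rises to a double bond. C4-C6 drops to a single bond. The product is `CO[C:4]1=[CH:7][CH:9]=[CH:5][CH2:3][CH2:6]1`. As drawn it is a six-membered ring with two double bonds, and the methoxy group still stands on C4. C3 and C6 are now neighbouring saturated ring carbons.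

I commit to that as the step: one new bond, five bonds changing order, all within one molecule.

Next, the energy. I need a convention before any value appears: unless something else is named, an energy here is an electronic energy at B3LYP-D3(BJ)/def2-SVP in the gas phase, and a barrier is counted from the reactant at its lowest located minimum. The saddle point and the minima on both sides were optimised at B3LYP-D3(BJ)/def2-SVP. Every other level is a single point on those structures.

What is open? How high is the barrier at the level that found the structures? What does each of the other levels make of the same saddle point? How large is each shift against the geometry's own level?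

I take the levels one functional after another, one basis set after another. For the climb to the saddle point, keeping the structures of the saddle point and of the minima on both sides as B3LYP-D3(BJ)/def2-SVP gave them, the barrier in electronic energy above the reactant at its lowest located minimum in the gas phase is 29.8 kcal/mol at B3LYP-D3(BJ)/def2-SVP, 31.0 kcal/mol at B3LYP/6-31G(d), 29.1 kcal/mol at B3LYP-D3(BJ)/6-31G(d), 32.0 kcal/mol at M06-2X/6-311+G(d,p), 32.5 kcal/mol at M06-2X/def2-TZVP and 32.2 kcal/mol at ωB97M-V/def2-TZVP.

Now the other side of the step, the energy of ring closure. At the geometry's own level the calculation yields a reaction energy in electronic energy between the separate, relaxed molecules of the two sides at B3LYP-D3(BJ)/def2-SVP in the gas phase that comes to -19.3 kcal/mol. I also note a reaction energy in electronic energy between the separate, relaxed molecules of the two sides at B3LYP/6-31G(d)//B3LYP-D3(BJ)/def2-SVP in the gas phase that comes to -18.0 kcal/mol. With the last level of my series comes a reaction energy in electronic energy between the separate, relaxed molecules of the two sides at ωB97M-V/def2-TZVP//B3LYP-D3(BJ)/def2-SVP in the gas phase that comes to -21.9 kcal/mol.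

Then the shifts of the barrier, in the same order of levels. Set against B3LYP-D3(BJ)/def2-SVP, B3LYP/6-31G(d)//B3LYP-D3(BJ)/def2-SVP raises the barrier, counted from the reactant at its lowest located minimum, by 1.2 kcal/mol, both in electronic energy in the gas phase. Set against B3LYP-D3(BJ)/def2-SVP, B3LYP-D3(BJ)/6-31G(d)//B3LYP-D3(BJ)/def2-SVP moves the barrier, counted from the reactant at its lowest located minimum, by 0.7 kcal/mol, which counts as about the same, both in electronic energy in the gas phase. On to the next functional: set against B3LYP-D3(BJ)/def2-SVP, M06-2X/6-311+G(d,p)//B3LYP-D3(BJ)/def2-SVP raises the barrier, counted from the reactant at its lowest located minimum, by 2.1 kcal/mol, both in electronic energy in the gas phase. Set against B3LYP-D3(BJ)/def2-SVP, M06-2X/def2-TZVP//B3LYP-D3(BJ)/def2-SVP raises the barrier, counted from the reactant at its lowest located minimum, by 2.7 kcal/mol, both in electronic energy in the gas phase. Set against B3LYP-D3(BJ)/def2-SVP, ωB97M-V/def2-TZVP//B3LYP-D3(BJ)/def2-SVP raises the barrier, counted from the reactant at its lowest located minimum, by 2.3 kcal/mol, both in electronic energy in the gas phase.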